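The ring to keep in view is the ring of five reacting atoms at the transition state, and the reaction behind it is `CC(=O)[C:1]#[N+:5][O-:2].COB(OC)[C:6]#[CH:8]>>COB(OC)[c:6]1[o:2][n:5][c:1](C(C)=O)[cH:8]1`. Start with the left-hand partner, `CC(=O)[C:1]#[N+:5][O-:2]`, a nitrile oxide. Its chain runs from C1 through N5 to O2: C1 is triple-bonded to N5, N5 carries a formal plus charge, O2 carries a formal minus charge, and C1 also bears the acetyl group. The other partner, `[CH:8]#[C:6]B(OC)OC`, is a terminal alkyne: C6 and C8 are joined by a triple bond, C6 bears the boron with its two methoxy groups, and C8 bears the one hydrogen.

What has to happen can be read off the product, `COB(OC)[c:6]1[cH:8][c:1](C(C)=O)[n:5][o:2]1`. There C1 is bonded to C8 and O2 is bonded to C6, so the two ends of the chain reach the two alkyne carbons. Two new bonds form in this step: C1-C8 and O2-C6. C1-N5 drops to a double bond, and C8-C6 drops to a double bond as well. Note for later: walk round the product from C1 to C8, C6, O2, N5 and back to C1, and you have an isoxazole, a five-membered ring as drawn, with no formal charges left on N5 or O2. The boron ends up on the ring carbon bonded to O2, the acetyl group ends up on the ring carbon bonded to N5, and C8 stands between those two carbons with its hydrogen. How high is the barrier on the way from the two partners to this product?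

No structure was relaxed in a solvent: each number there rests on single points at the gas-phase geometries and is set against the gas phase; energies are electronic, at B3LYP-D3(BJ)/def2-SVP, the barrier counted from the complex of the two partners; 0.5 kcal/mol or less counts as about the same. The calculation gives this step a barrier of 9.0 kcal/mol in the gas phase. In acetonitrile the conductor-like model raises the barrier by 0.8 kcal/mol and SMD raises it by 1.0 kcal/mol. In toluene the conductor-like model raises the barrier by 0.5 kcal/mol and SMD raises it by 0.7 kcal/mol: the first counts as about the same as in the gas phase. Acetonitrile and toluene leave the barrier about where the other does, 0.3 kcal/mol apart, both in the conductor-like model. The acetyl group on C1 and the two methoxy groups on the boron come through the step as drawn, with their bonds unchanged. Charges are IAO charges. The labelled atoms are C1, N5 and O2 of the nitrile oxide and C6 and C8 of the alkyne, and the bonds that change at them are C1-C8, O2-C6, N5-O2, C1-N5 and C8-C6. Signs aside, the labelled atoms bear 0.22 e less charge at the transition state than at the reactant end of the path. Take 100 steps computed alike whose labelled atoms bear over 0.10 e less charge, signs aside, at the transition state: acetonitrile in the conductor-like model lowers the barrier in 31 of them, leaves it about the same in 38 and raises it in 31; this step is among the 31 with the higher barrier; in SMD acetonitrile raises this step's barrier.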